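`O=c1o[cH:3][cH:2][cH:1][cH:9]1.O=[N+]([O-])/[CH:7]=[CH:4]/C(F)(F)F>>O=C1O[C@@H:3]2[CH:2]=[CH:1][C@H:9]1[C@@H:7]([N+](=O)[O-])[C@@H:4]2C(F)(F)F`

`O=c1o[cH:3][cH:2][cH:1][cH:9]1.CC/[CH:4]=[CH:7]/[N+](=O)[O-]>>CC[C@H:4]1[C@H:3]2OC(=O)[C@H:9]([CH:1]=[CH:2]2)[C@@H:7]1[N+](=O)[O-]`

One class holds both reactions shown: taken from left to right as drawn, either one is a Diels-Alder reaction of a 2-pyrone with an alkene.

Same in both, the trifluoromethyl member and the ethyl member: the pyrone on the left-hand side, its ring running from the carbonyl carbon through the ring oxygen to C3, C2, C1 and C9 and back to the carbonyl carbon. Also on the left in each: an alkene, with C7 double-bonded to C4 and a nitro group on C7. The right-hand side of each member is one molecule, a bicyclic lactone. The two new bonds are C9-C7 and C3-C4, and no bond breaks. C1-C2 rises to a double bond. C2-C3 drops to a single bond, C9-C1 drops to a single bond, and C7-C4 drops to a single bond. C3 and C9, ring atoms of the pyrone on the left, are linked on the right through C4 and C7, and the ring oxygen and the carbonyl carbon now form a bridge between them.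

The one group that is changed is the substituent on C4: the trifluoromethyl member has a trifluoromethyl group there, the ethyl member an ethyl group. On the left, that group is attached directly to C4, an alkene carbon at one end of C7-C4. On the right, it is still attached directly to C4, which is now bonded to both C3 and C7.

Both reaction energies are defined alike: the difference between the separate, relaxed molecules of the two sides, with the left-hand side subtracted; which member has the lower, that is the more negative, reaction energy is said only for differences above 1.0 kcal/mol; reactants and products keep the structures optimised at B3LYP-D3(BJ)/def2-SVP, where their harmonic frequencies are computed as well; the four reaction energies are computed at B3LYP-D3(BJ)/def2-SVP for the gas phase; the zero-point-corrected energy of a molecule is its electronic energy together with what its harmonic vibrations hold at absolute zero.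

For the reaction energy in electronic energy the calculation returns -30.5 kcal/mol for the trifluoromethyl member and -25.3 kcal/mol for the ethyl member; the trifluoromethyl member's reaction energy is the lower of the two, by 5.2 kcal/mol.

In the zero-point-corrected energy the reaction energy of the trifluoromethyl member is -26.1 kcal/mol and that of the ethyl member -20.8 kcal/mol: a difference of 5.3 kcal/mol, and the trifluoromethyl member lies lower.

Run the ethyl member's reaction forwards and the trifluoromethyl member's backwards, on paper: the energy of that exchange is the ethyl member's reaction energy less the trifluoromethyl member's.

Between electronic energy and the zero-point-corrected energy the shifts in reaction energy are +4.4 kcal/mol for the trifluoromethyl member, +4.5 kcal/mol for the ethyl member; with its sign, the difference is +5.2 kcal/mol before and +5.3 kcal/mol after the change, 0.1 kcal/mol apart.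

In this class, where 178 pairs of 125 reactions are counted, a pair's difference changes by a median of 0.1 kcal/mol, against 4.7 kcal/mol for a reaction energy alone, both as sizes; in eight pairs out of ten the change is 0.3 kcal/mol or less; 124 pairs can be ranked in electronic energy, and in the zero-point-corrected energy the ranking is unchanged in 115, reversed in none and lost, as too close, in 9; this pair is part of that count.

For a pair of the class that was not counted, take the difference as it stands in electronic energy and use that value in the zero-point-corrected energy: eight pairs out of ten stay within 0.3 kcal/mol; of the 124 ranked pairs the ranking survives in 115; single reaction energies are shifted at least twice as much, 4.7 kcal/mol against 0.1 kcal/mol in the median; agreement between the two settings is counted; the accuracy of the harmonic treatment is a separate matter.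

This pair: a change of 0.1 kcal/mol in the difference, within the 0.3 kcal/mol that covers eight pairs in ten; the ranking is the same both times: the trifluoromethyl member lies lower in electronic energy and in the zero-point-corrected energy.

How often such an estimate holds was counted on some computed cases of the class; for further cases it may hold less often.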